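Notes on this one, drawing first. In `Fc1ccc(CC[S@@H+:5][SiH2-:9])cc1>>Fc1ccc(CC[S:5][SiH3:9])cc1`, the reacting sulfur S5 carries H5 and a two-carbon chain that runs to a para-fluorophenyl ring, and it is bonded to the reacting silicon Si9, which carries two further hydrogens. As drawn, from left to right, this step is a shift of a hydrogen from sulfur to silicon in the Lewis adduct of a silylene with a single thiol molecule, the second half of the insertion into the S-H bond, computed in the gas phase.

The left side is `Fc1ccc(CC[SH+:5][SiH2-:9])cc1`, a single molecule, neutral overall, with two formal charges on neighbouring atoms: plus on S5, minus on Si9. As drawn, S5 has three bonds there and Si9 has three bonds as well. The labelled left side also specifies a configuration at S5, and the right side specifies none at that atom.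

The right side is `Fc1ccc(CC[S:5][SiH3:9])cc1`, again a single neutral molecule, this time drawn with no formal charges. New on this side is Si9-H5, and gone from it is S5-H5: Si9-H5 forms and S5-H5 breaks. Bond count on the right side: two at S5, four at Si9. Si9 now holds three hydrogens, the former H5 among them.

For both reaction energies the reactant side's energy is taken off the product side's: a difference between the reactant and the product, each at its lowest located minimum; energies, geometries and harmonic frequencies alike come from B3LYP-D3(BJ)/def2-SVP, gas phase; throughout this class one molecule becomes another. This step has an electronic reaction energy of -42.4 kcal/mol; with zero-point energy it stands at -41.5 kcal/mol: a correction of +0.9 kcal/mol. Every vibration keeps some energy even at absolute zero, its zero-point energy, and the correction is the change of that energy; as many molecules leave as entered, and what changes is how stiff the vibrations are. Whatever the class, over 17,607 computed steps in which one molecule becomes another, the largest with 26 non-hydrogen atoms, the middle one of the corrections is 0.0 kcal/mol; four in five stay between -0.9 kcal/mol and +1.9 kcal/mol; for a step whose class is not counted, that gives the rule by the count of molecules: the electronic reaction energy as it stands, margin 1.9 kcal/mol. Narrowed to this class (141 counted steps) the median correction is +0.8 kcal/mol and four in five fall between +0.7 kcal/mol and +1.0 kcal/mol; the step told here stands inside that range. The class's rule gives a further step's reaction energy with zero-point energy as its electronic reaction energy plus 0.8 kcal/mol, and its margin is 0.2 kcal/mol, and at least four in five of the counted corrections lie that near the median; both margins are on the correction between the two kinds of energy, neither on the level's own error. Here the rule by the count of molecules leaves -42.4 kcal/mol as it stands, and the calculation gives -41.5 kcal/mol: a gap of 0.9 kcal/mol, inside that rule's margin of 1.9 kcal/mol. The class's rule yields -42.4 kcal/mol plus 0.8 kcal/mol, that is -41.6 kcal/mol, and leaves 0.1 kcal/mol to the computed -41.5 kcal/mol: inside the class's margin of 0.2 kcal/mol; of the two the class's rule lands nearer.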